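A pyrazole on the carbonyl side and a thiophene on the nitrogen side are the neighbours of the moving bond in `[NH:5]([c:2]1c(C(=O)N)c2c(C(C)(OC(C2)(C)C)C)s1)[C:1](=[O:3])c1ccn[nH]1` (molecule A). There C1 holds the pyrazole through the ring carbon beside the ring nitrogen that carries a hydrogen, and N5 holds C2 of the thiophene. That C2 also touches the ring sulfur, and its other ring neighbour carries a carboxamide group. In `[c:6]1([NH:11][C:9](=[O:7])[c:10]2sc3n(nc(c3c2)C)CC(C)C)ccc(C)cc1O` (molecule B) the carbonyl carbon C9 holds a fused thiophene through C10, and N11 holds a benzene ring through C6, with a hydroxyl group on the ring carbon beside C6. Each shows a rotation around the bond from carbon to nitrogen in an N-aryl amide. At the moving part the pair share the same set of atoms: a carbonyl carbon with its oxygen, O3 or O7, and a nitrogen with its hydrogen, H5 or H11, with an aromatic ring on each of the carbonyl carbon and the nitrogen. Both geometries and energies were computed with OrbMol v2 (a neural network potential). The rings swap places, though, as thiophene stands on the nitrogen in molecule A and on the carbonyl carbon in molecule B. The molecules differ in more than the groups beside the axis. Farther out, molecule A has a fused oxygen ring carrying methyl groups, while molecule B has a fused pyrazole with a methyl group and an isobutyl chain, plus a methyl group on the benzene ring.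

Take molecule A first, atom by atom. Before the turn C2 of molecule A stands on the side of O3, and after the turn H5 does. The group joined through C2-N5 of molecule A turns as well. C1-N5 of molecule A is 1.36 Å before the turn, 1.43 Å at the transition state and 1.37 Å after the turn.

Now go through molecule B in the same order. C6 and H11 of molecule B trade places: C6 is on the side of O7 before the turn, H11 after the turn. C6-N11 of molecule B turns as well on the way, and C9-C10 of molecule B turns as well on the way. Before the turn C9-N11 of molecule B is 1.36 Å, at the transition state 1.44 Å, after the turn 1.37 Å. Each molecule has a single located transition state here, and more may exist. Every bond of each molecule stays in place along its path, and only the shape alters. The potential imitates ωB97M-V with def2-TZVPD. Now for the energies. Gas-phase electronic energy is meant, counted from the first minimum. The calculation returns an 18.4 kcal/mol barrier for molecule A and a 12.8 kcal/mol barrier for molecule B. One starting conformer of each molecule was followed. The end of molecule A lies 9.7 kcal/mol above the start, and the end of molecule B lies 3.7 kcal/mol above the start. Set the pair side by side for the last figure. From molecule B to molecule A the barrier goes up by 5.6 kcal/mol.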